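`COC(=O)C[C:2]#[N+:8][S-:5].C/[CH:4]=[CH:1]/C=O`

The bonds to be made and reduced in order lie among C2, N8, S5, C1 and C4, and you read them off the step as drawn: `COC(=O)C[C:2]#[N+:8][S-:5].C/[CH:4]=[CH:1]/C=O>>COC(=O)C[C:2]1=[N:8][S:5][C@@H:1](C=O)[C@@H:4]1C`. The step drawn here, read from left to right, is a 1,3-dipolar cycloaddition of a nitrile sulfide to an alkene. What are the two molecules? On the left stands `COC(=O)C[C:2]#[N+:8][S-:5]`, with a chain of three reacting atoms: C2 is triply bonded to N8, and N8 is singly bonded to S5. N8 carries the formal positive charge and S5 the formal negative charge. C2 bears one substituent, a methylene group carrying a methyl ester. The partner is `C/[CH:4]=[CH:1]/C=O`. Its double bond runs between C4 and C1. C4 bears a methyl group and one hydrogen, C1 bears an aldehyde group and one hydrogen, and the methyl and aldehyde groups are drawn trans across that double bond. Which atoms have to meet? Read the labels: C2 meets C4, the carbon with the methyl group, and S5 meets C1, the carbon with the aldehyde group. Two bonds form, C2-C4 and S5-C1. C2-N8 drops from a triple to a double bond, and C4-C1 drops to a single bond. And what do you have on the right? A new five-membered ring of C2, N8, S5, C1 and C4, with no formal charge left on N8 or S5. C2 now bears the ester side chain and its double bond to N8, C1 bears S5 and the aldehyde group, and C4 bears the methyl group; C1 and C4 are stereocentres, each with its configuration drawn. Gas phase, electronic energies, barriers from the complex of the two partners; the geometries come from B3LYP-D3(BJ)/def2-SVP. The two molecules first bind to a complex that lies 10.1 kcal/mol below them at B3LYP-D3(BJ)/def2-SVP; the saddle point lies above that complex and 1.0 kcal/mol below the separated molecules: hence the barriers here count from the complex. The depth of the complex is no sharp number here: in a double-zeta basis close partners borrow each other's basis functions, and that lowers both the complex and the transition state by a few kcal/mol against the separated molecules. This step's barrier reads 9.1 kcal/mol at B3LYP-D3(BJ)/def2-SVP and 9.8 kcal/mol at B3LYP-D3(BJ)/def2-TZVP, a move by +0.7 kcal/mol. The class's own record, 667 steps computed alike: a median move of +0.7 kcal/mol, eight of ten from +0.1 kcal/mol to +1.1 kcal/mol: this step lies inside that span. Add the class's median to a barrier at B3LYP-D3(BJ)/def2-SVP: in eight of ten or more of these steps the sum lay within 0.6 kcal/mol of the barrier at B3LYP-D3(BJ)/def2-TZVP; on a next step of the class allow for as much. For this step too the sum came within the allowance: 9.8 kcal/mol, 0.0 kcal/mol from its barrier at B3LYP-D3(BJ)/def2-TZVP; with nothing added the two barriers lie 0.7 kcal/mol apart; this step is itself among the 667 steps counted.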